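Let us write down what the forecaster had in front of it: `O=C[c:7]1[cH:5][cH:4]o[cH:9]1.FC(F)C[CH:8]=[O:6]>>O=C[C:7]1=[CH:5][C@H:4]2O[C@@H:9]1[O:6][C@@H:8]2CC(F)F`. The forecaster reasoned that the furan ring would be a reluctant diene, since it would have to surrender its ring stabilization. The forecaster argued that the formyl group on C7 would make the ring an even poorer donor toward an electron-poor carbonyl. The two fluorines on the chain should sharpen the aldehyde as an electrophile, but the forecaster judged a carbonyl to be a weak two-atom partner all the same. The forecaster concluded that two electron-poor partners would pair badly, and that the barrier should suffer for it.

The forecaster reasoned that C4 would be the more nucleophilic terminus thanks to its distance from the formyl-bearing carbon. C8 should be the electrophilic site, and C9 should be the less nucleophilic ring terminus next to the formyl-bearing carbon. The forecaster pictured C4-C8 as the shorter contact at the transition state, with C9-O6 still clearly longer. The forecaster judged that the step would not run strongly downhill, since it would trade the carbonyl pi bond and the ring's stabilization for acetal bonds. The transition state should then sit midway along the path.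

Now we read the drawing itself. C4 and C9 are the two ring carbons bonded to the ring oxygen. C7 carries the formyl group, and C5 links C7 to C4. C8 is the aldehyde carbon and O6 is its oxygen. Two bonds form, C4-C8 and C9-O6, and the ring oxygen ends up bridging C4 and C9. C5-C7 rises to a double bond and C8-O6 drops to a single bond. On this exo path the reacting atoms form a ring of six atoms at the transition state.

The step drawn here, read from left to right, is a hetero-Diels-Alder reaction of a diene with a heterodienophile. Partner A is `O=C[c:7]1[cH:5][cH:4]o[cH:9]1`, which bears C4, C5, C7 and C9, and partner B is `[O:6]=[CH:8]CC(F)F`, which bears O6 and C8.

We begin with the shape of the path. The path has a single stage. The saddle point carries a single imaginary frequency of 554i cm-1. C4-C8 makes up 61% of the stretching of the two forming bonds in the imaginary mode, and C9-O6 makes up 39% of the stretching of the two forming bonds in the imaginary mode.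

Now the carbon-carbon contact. The optimised structure has C4-C8 measuring 1.91 Å at the transition state, beside C4-C8 measuring 1.58 Å at the product end of the path. The blind forecast of 2.05 Å for C4-C8 at the transition state came out 0.14 Å too long, which counts as a hit.

Over to the carbon-oxygen contact. The computed geometry gives C9-O6 measuring 1.95 Å, beside C9-O6 measuring 1.44 Å at the product end of the path. The blind forecast of 2.35 Å for C9-O6 at the transition state came out 0.40 Å too long.

Let us take a second measure of the same atoms. The bond orders are of Wiberg's kind, in the IAO basis and the charges are IAO charges, at B3LYP-D3(BJ)/def2-SVP. The saddle point shows a bond order of 0.57 for C4-C8 at the transition state and a bond order of 0.40 for C9-O6. Around the old ring we read a bond order of 1.52 for C5-C7, a bond order of 1.21 for C4-C5 and a bond order of 1.19 for C7-C9. The old carbonyl stands at a bond order of 1.33 for C8-O6. C4-C8 has covered 61% of the way to its product bond order, and C9-O6 has covered 44% of the way to its product bond order. The two forming bonds have made 52% of their change in bond order on average. Now the place of the saddle point on the path. The blind forecast that the transition state would be central holds: the transition state is central.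

What passes between the two molecules? Partner A has given up 0.27 e of charge at the transition state, and partner B has taken up 0.27 e of charge at the transition state. For the frontier orbitals we write up a gap of 5.8 eV from the HOMO of partner A to the LUMO of partner B at B3LYP-D3(BJ)/def2-SVP and a gap of 6.0 eV from the HOMO of partner B to the LUMO of partner A at B3LYP-D3(BJ)/def2-SVP.

We now need energies, and energies are given in electronic energy at ωB97M-V/def2-TZVP//B3LYP-D3(BJ)/def2-SVP in the gas phase and a barrier is counted from the separated molecules, unless something else is named. Start with the cost of deformation, where the calculation assigns an electronic distortion energy of partner A of 28.9 kcal/mol at B3LYP-D3(BJ)/def2-SVP in the gas phase. Partner B comes with an electronic distortion energy of partner B of 21.8 kcal/mol at B3LYP-D3(BJ)/def2-SVP in the gas phase. Against these stands an electronic interaction energy of -27.0 kcal/mol between the two distorted partners at the transition state at B3LYP-D3(BJ)/def2-SVP in the gas phase. The 28.9 kcal/mol of electronic energy to distort partner A, the 21.8 kcal/mol of electronic energy to distort partner B and the electronic interaction energy of -27.0 kcal/mol between them add up to the barrier of 23.7 kcal/mol in electronic energy above the separated molecules at B3LYP-D3(BJ)/def2-SVP in the gas phase.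

On the board we finish with a barrier of 25.7 kcal/mol above the separated molecules, in electronic energy at ωB97M-V/def2-TZVP//B3LYP-D3(BJ)/def2-SVP in the gas phase. The blind forecast of 31.0 kcal/mol for the barrier in electronic energy above the separated molecules at ωB97M-V/def2-TZVP//B3LYP-D3(BJ)/def2-SVP in the gas phase came out 5.3 kcal/mol too high.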